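At the reactant end of the path, the reaction stands as drawn: `COc1ccccc1[N@H+:6](C)[BH3-:7].[CH2:2]=[O:5]>>COc1ccccc1[N:6](C)[BH2:7].[CH3:2][OH:5]`. The step drawn here, read from left to right, is a transfer of two hydrogens from an amine borane to a carbonyl group. In `[BH3-:7][N@@H+:6](C)c1ccccc1OC`, N6 carries a methyl group, an aryl ring with a methoxy group next to the point of attachment, the hydrogen H6 and the boron B7. B7 carries three hydrogens, among them H7. The drawing places a positive formal charge on N6 and a negative formal charge on B7. The partner `[CH2:2]=[O:5]` has a double bond between C2 and O5. Each travelling hydrogen has its destination: H7 goes from B7 to C2, and H6 goes from N6 to O5. Two bonds form, H7-C2 and H6-O5, and two break, B7-H7 and H6-N6, while C2-O5 drops to a single bond. To the right of the arrow stands `[BH2:7][N:6](C)c1ccccc1OC`, in which N6 and B7 carry no formal charge and B7 keeps two hydrogens. Beside it stands `[CH3:2][OH:5]`, in which C2 bears the former H7 and O5 bears the former H6.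

Two conventions apply to everything that comes next. Here the level is B3LYP-D3(BJ)/def2-SVP in the gas phase, energies are told in electronic energy and a barrier is measured from the complex of the two partners, save where something else is named. Bond orders are Wiberg bond orders in the IAO basis and charges are IAO charges.

The atoms to watch on the way up are the two travelling hydrogens, H7 and H6: at 25% of the stretch of the path in which the bonds change, the electronic energy at B3LYP-D3(BJ)/def2-SVP in the gas phase is 3.8 kcal/mol above the complex of the two partners, with H6-O5 at 1.61 Å (bond order 0.13), H7-C2 at 1.73 Å (0.18), H6-N6 at 1.05 Å (0.75), B7-H7 at 1.27 Å (0.76). Where on the path does the transition state lie? The transition state lies at 42% of the stretch of the path in which the bonds change. How high does that saddle point stand? The calculation arrives at a barrier that comes to 4.8 kcal/mol in electronic energy above the complex of the two partners at B3LYP-D3(BJ)/def2-SVP in the gas phase. Right beside it stands a barrier that comes to 9.2 kcal/mol in electronic energy above the complex of the two partners at ωB97M-V/def2-TZVP//B3LYP-D3(BJ)/def2-SVP in the gas phase. How far have the four bonds moved in that structure? At the transition state the four forming and breaking bonds stand, on average, at 33% of their change in bond order; under 40% counts as early and over 60% as late, so it is early; the per cent of the stretch measures something else, the place on the way.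

Do the two bonds at H6 change together or one after the other? Along the path H6-O5 and H6-N6 change together. At what point of the stretch do these two bonds reach the middle of their change? H6-O5 reaches half of its change at 51% of the stretch of the path in which the bonds change, and H6-N6 reaches half of its change at 51% of that stretch. And the two bonds at H7? H7-C2 reaches half of its change at 45% of that stretch, and B7-H7 reaches half of its change at 45% of that stretch. How do the two bonds at H7 compare with each other at the transition state? B7-H7 and H7-C2 are about equally far along at the transition state. Which hydrogen's bonds have come further at that structure? H7-C2 is further along than H6-O5 at the transition state, and at the transition state, B7-H7 is further along than H6-N6. Along the path the bonds change in one stage.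

Beyond the transition state, attention returns to N6 and B7, the two atoms that give up the travelling hydrogens: at 96% of the stretch of the path in which the bonds change, the electronic energy at B3LYP-D3(BJ)/def2-SVP in the gas phase is 18.3 kcal/mol below the complex of the two partners, with H6-O5 at 0.97 Å (bond order 0.79), H7-C2 at 1.11 Å (0.91), H6-N6 at 1.83 Å (0.08), B7-H7 at 2.06 Å (0.05). The point at 96% of that stretch is not the path's end: its energy stands 5.6 kcal/mol above the minimum at the product end of the path. The calculation gives a -23.9 kcal/mol reaction energy in electronic energy between the minima at the two ends of the path at B3LYP-D3(BJ)/def2-SVP in the gas phase.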